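`C[N-:6][N+:3]#[C:9]C(F)(F)F.Fc1ccc(C[C:1]#[CH:2])cc1`

The ring of atoms in which the bonds change runs through N6, N3, C9, C2 and C1 of the reaction `C[N-:6][N+:3]#[C:9]C(F)(F)F.Fc1ccc(C[C:1]#[CH:2])cc1>>C[n:6]1[n:3][c:9](C(F)(F)F)[cH:2][c:1]1Cc1ccc(F)cc1`, and at the transition state it holds five atoms. Three of these atoms belong to one reactant, an open chain in which N6 carries a formal negative charge and a methyl group, N3 carries a formal positive charge, and C9 is triply bonded to N3 and carries a trifluoromethyl group. The other two belong to a molecule with a carbon-carbon triple bond at the end of its chain. There C2 is the end carbon and bears one hydrogen, while C1 bears a methylene group that links it to a benzene ring with a fluorine atom in the para position. The two molecules join at both ends of the three-atom chain: C9-C2 forms as a new carbon-carbon bond, and N6-C1 forms as a new carbon-nitrogen bond. Two bonds form and none breaks. The triple bonds C9-N3 and C2-C1 each drop to a double bond. The product is a new ring of five atoms with two neighbouring nitrogens and no formal charges, and its one ring hydrogen stands on C2.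

31 reactions that we have computed ourselves make up a card (a summary in numbers, counted over reactions of one class) of this reaction's class: each is, as drawn, a 1,3-dipolar cycloaddition of a nitrile imine to an alkyne; all of them pair a nitrile imine with a terminal alkyne; the card takes, of each reaction, the path that bonds the substituted carbon of the alkyne to the nitrogen end of the dipole; they have 17 to 23 non-hydrogen atoms in all. The level is ωB97M-V/def2-TZVP//B3LYP-D3(BJ)/def2-SVP in the gas phase, the energies are electronic, and a barrier counts from the separated molecules. Eight of ten barriers of the card lie between 1.7 kcal/mol and 7.0 kcal/mol; the median is 3.2 kcal/mol. The card's test on itself: each member is left out in turn and given the median of the others; the mean absolute error is 2.1 kcal/mol, and 55% of the estimates lie within two kcal/mol. Made without this reaction, the estimate is 3.2 kcal/mol. For this reaction the calculation gives a barrier of 6.9 kcal/mol. Among the card's barriers this one lies at the upper edge of the span that holds eight of ten, within 0.1 kcal/mol of that end. By 3.7 kcal/mol the estimate is too low: a miss larger than the card's mean error, 2.1 kcal/mol. At the saddle point, eight of ten of the card's reactions show C9-C2 at 2.26 Å to 2.34 Å; estimate 2.30 Å, calculation 2.26 Å; eight of ten of the card's reactions show N6-C1 at 2.55 Å to 2.81 Å; estimate 2.68 Å, calculation 2.58 Å.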